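Two neighbouring carbons hold the reacting groups in `C=[N:2][C@H:9](N)[C:6](C)(O)[OH:5]>>C=[N:2][C@@:6](C)(O)[C@H:9](N)[OH:5]`: C9 carries a hydrogen, an amino group and the imine nitrogen N2, while C6 carries a methyl group and two hydroxyl groups, one of them O5. A carbon-nitrogen bond forms, a carbon-oxygen bond forms, a carbon-nitrogen bond breaks and a carbon-oxygen bond breaks: this step and the other members of its class, steps that start from one molecule, taken from two public data sets and computed anew, share this pattern of bonds. Membership goes by the changing bonds and by which of them share an atom, not by what else the molecule bears; the largest member has 9 non-hydrogen atoms.

The reactant is an open chain with a methylene carbon double-bonded to N2 at one end. As drawn, C9 is a stereocentre in the reactant and C6 is none. N2 and O5 stand on neighbouring carbons, one on each, and the step exchanges them. C9-N2 breaks, C6-O5 breaks, C6-N2 forms and C9-O5 forms. At the saddle point C6, N2, C9 and O5 make up a ring of four atoms. In the product, C6 bears the methyl group, one hydroxyl group and N2, and C9 bears the hydrogen, the amino group and O5 as a hydroxyl group. C6 is now a stereocentre.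

The two barriers told here count from the minimum at the reactant end of the path; in this class one molecule passes through the saddle point; all at B3LYP-D3(BJ)/def2-SVP in the gas phase, the geometries and harmonic frequencies too. A barrier with zero-point energy is the electronic barrier plus the change in the energy that vibrations retain at absolute zero. With zero-point energy the barrier of this step reads 75.9 kcal/mol, in electronic energy 80.0 kcal/mol: they differ by the correction, -4.1 kcal/mol. In the 104 steps counted for this class the median correction is -4.0 kcal/mol, four in five from -4.6 kcal/mol to -2.8 kcal/mol; this step's correction lies inside that range. An estimate for a further step of the class: its electronic barrier with 4.0 kcal/mol taken off, give or take 1.2 kcal/mol; at least four counted steps in five bear that out. 80.0 kcal/mol less 4.0 kcal/mol leaves 76.0 kcal/mol; computed: 75.9 kcal/mol; the gap, 0.1 kcal/mol, lies inside the margin.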